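What happens in this step, `O=C1C[C@@]2([OH:4])c3ccccc3N3C(=O)c4ccccc4N1[C@H]32.Cn1cc[n+:9]([C:7](C)=O)c1.CC(C)C(=O)[O-:6]>>C[C:7](=O)[O:4][C@]12CC(=O)N3c4ccccc4C(=O)N(c4ccccc41)[C@@H]32.CC(C)C(=O)[OH:6].Cn1cc[n:9]c1`, and what does its saddle point look like?

Look first at the drawing. In the substrate, O4 is a hydroxyl oxygen carrying H4. It sits on a ring carbon that also bears a methylene group, an aryl ring and a second ring carbon with two nitrogens and one hydrogen. In the acetyl methylimidazolium, C7 is the acetyl carbonyl carbon, with a methyl group and a carbonyl oxygen on it. C7 is bonded to N9 of the ring, the atom drawn with the positive charge. In the isobutyrate, O6 is a carboxylate oxygen drawn with the negative charge.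

Comparing the two sides of the drawing, O4-C7 forms and H4-O6 forms, while C7-N9 breaks and O4-H4 breaks. As drawn, the step is an acyl transfer from an acyl imidazolium ion to an alcohol, with a carboxylate taking the proton.

What should one make of this from the structures alone? The forecaster reasoned that the reactants would lie as a tight ion pair in the gas phase. It thought some of that stabilisation would be given up when the carboxylate turned toward the proton. The acyl imidazolium should be a very strong electrophile with an excellent neutral leaving group. Charge neutralisation should be highly favourable. The forecaster thought that charges staying close should ease the step.

The proton needed its own argument. The forecaster argued that in the gas phase a bare alcohol would be much less acidic than a carboxylic acid. It expected the proton to move readily to the carboxylate only once O4 was substantially bonded to C7. It reasoned that the forming bond to the cationic acyl carbon would raise the acidity of the hydroxyl group. H4 should then be in flight at the transition state, roughly shared between O4 and O6 and slightly closer to O6.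

Now to the geometries. The optimised reactant structure has a C7-N9 separation of 1.45 Å at the start of the path and an O4-H4 distance of 1.00 Å at the reactant end of the path. The product structure has O4-C7 measuring 1.35 Å at the end of the path and an H4-O6 distance of 0.99 Å at the product end of the path. Between these two pictures, the calculation yields O4-C7 of length 2.03 Å and H4-O6 at 1.11 Å and C7-N9 at 1.51 Å and O4-H4 at 1.33 Å at the saddle. On the O6 side, the guess of 1.17 Å for H4-O6 lay 0.06 Å too long. The guess of 1.26 Å for O4-H4 was 0.07 Å too short.

Distances can be joined by a second measure. Bond orders are of Wiberg's kind, taken from GFN2-xTB. Around C7, the saddle point shows a bond order of 0.30 for O4-C7 at the saddle and a bond order of 0.84 for C7-N9. Around H4, it shows a bond order of 0.56 for H4-O6 and a bond order of 0.28 for O4-H4. The proton thus moves earlier than the forecaster expected, lying mostly on O6 while O4 is still only weakly bonded to C7.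

How high is the step? The zero is the starting minimum, with gas-phase electronic energy; at the start of the path the molecules form a single complex. A neural network potential named OrbMol v2 gave both energies and geometries. The potential approximates ωB97M-V with def2-TZVPD. The electronic energies were corrected by a small network taught on like steps at the potential's target DFT level. The computation shows an 11.2 kcal/mol barrier. The blind forecast of 13.0 kcal/mol for the barrier was 1.8 kcal/mol too high. And for the step as a whole, the computed figure is an energy change of -15.9 kcal/mol, from the first minimum to the last, where the products remain together as one complex. The barrier counts from a single conformer and arrangement of the partners, and a lower one may exist. Zero-point energy is missing from the electronic energies, while a hydrogen moves in this step. Not drawn is a hydrogen bond at the end, from the former H4 to N9. The path ends with the imidazole off the carbon, and a shallow adduct in between cannot be ruled out at the reference level.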